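The forecaster could see the structures, the bonds that change, the level, the medium and what was asked. It could not see any number from the calculation. The step as drawn is `C[N:8]1[C:5](=[O:6])[C:4](=[O:2])[CH:10]=[C:7]1F>>C/[N:8]=[C:7](\F)[CH:10]=[C:4]=[O:2].[C-:5]#[O+:6]`. The step drawn here, read from left to right, is a loss of carbon monoxide from a pyrrole-2,3-dione to an imidoylketene.

Reading the drawing comes before anything else. The reactant is a five-membered ring. Going round it gives N8, C5, C4, C10 and C7. N8 carries a methyl group and C7 carries fluorine. C5 and C4 are neighbouring carbonyl carbons, with O6 on C5 and O2 on C4. C10 bears a hydrogen and is drawn double-bonded to C7. C5 is bonded to N8, C4 and O6 and to nothing else. Two bonds break: N8-C5 and C5-C4. That frees C5 with O6 as carbon monoxide. What remains is an open chain running N8, C7, C10, C4, O2. In that chain N8-C7 rises to a double bond, C4-C10 rises to a double bond and C10-C7 drops to a single bond, while in the carbon monoxide C5-O6 rises to a triple bond. The methyl group stays on N8 and the fluorine stays on C7.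

The forecaster reasoned from that balance of bonds. It argued that two ring bonds would be lost and only pi bonds gained. It thought the open product would not lie strongly below the reactant. The forecaster concluded that this balance would fix the barrier at one figure. The forecaster thought the two breaking bonds would differ. It reasoned that C5-C4 would be the weakest ring bond because it joins two carbonyl carbons. That bond should stretch further. The forecaster argued that N8-C5 would have amide character because the nitrogen lone pair would donate into the carbonyl. It also thought the fluorine on C7 would pull electron density from the nitrogen side. It expected N8-C5 to hold on longer within the same transition state. The forecaster reasoned that both bonds must be substantially broken before the new pi systems could form. It concluded that the transition state would lie late on the path.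

Now the calculation. The path has a single stage, and the transition state carries a single imaginary frequency of 250i cm-1.

How long do the two breaking bonds get? Start at the nitrogen end of C5. The structures along the path have N8-C5 measuring 1.40 Å at the reactant end of the path and N8-C5 measuring 2.09 Å at the transition state. The forecast of 1.75 Å for N8-C5 was 0.34 Å too short. Now the C4 end of C5. Here the geometries give C5-C4 measuring 1.58 Å at the reactant end of the path and C5-C4 measuring 2.15 Å at the transition state. The forecast of 2.05 Å for C5-C4 was 0.10 Å too short, which counts as a hit.

What does the motion across the saddle look like? Of the stretching of the two breaking bonds in the imaginary mode, N8-C5 makes up 42%.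

Bond orders and charges are next. The bond orders are of Wiberg's kind, in the IAO basis and the charges are IAO charges, at B3LYP-D3(BJ)/def2-SVP. Begin with the two breaking bonds. The bond order of N8-C5 at the transition state, 0.31, and that of C5-C4, 0.32, are about the same. What of the bonds that stay? The transition state has a bond order of 1.68 for N8-C7 at the transition state, a bond order of 1.48 for C4-C10 and a bond order of 1.16 for C10-C7. For the bonds to the two oxygens, the calculation has a bond order of 2.34 for C5-O6 and a bond order of 1.96 for C4-O2.

Next the charges on N8, C5 and C4. The calculation has -0.18 e on N8 at the reactant end of the path, 0.38 e on C5 and 0.31 e on C4. Then come -0.27 e on N8 at the transition state, 0.22 e on C5 and 0.42 e on C4.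

How far along the path does all this stand? N8-C5 has covered 73% of the way to its product bond order, and C5-C4 has covered 63% of the way to its product bond order. By this measure, the forecast that N8-C5 would hold on longer than C5-C4 was a miss. On average the two breaking bonds stand at 68% of their change in bond order. As to the position along the path, the blind forecast that the transition state would be late holds: this is a late transition state.

Energies come last in these notes. What follows is electronic energy at ωB97M-V/def2-TZVP on geometries from B3LYP-D3(BJ)/def2-SVP in the gas phase wherever nothing else is named, with each barrier counted from the minimum at the reactant end of the path. The step comes with a 19.5 kcal/mol reaction energy in electronic energy between the minima at the two ends of the path at ωB97M-V/def2-TZVP//B3LYP-D3(BJ)/def2-SVP in the gas phase.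

The continuum media come in here. Going from the gas phase to a conductor-like polarizable continuum model of toluene at B3LYP-D3(BJ)/def2-SVP, in electronic energy, raises the barrier, counted from the reactant at its lowest located minimum, by 2.7 kcal/mol. Going from the gas phase to a conductor-like polarizable continuum model of acetonitrile at B3LYP-D3(BJ)/def2-SVP, in electronic energy, raises the barrier, counted from the reactant at its lowest located minimum, by 5.0 kcal/mol.

Now the barrier itself, across the methods. With the saddle point and the minima on both sides kept as optimised at B3LYP-D3(BJ)/def2-SVP, the barrier in electronic energy above the minimum at the reactant end of the path in the gas phase comes to 37.0 kcal/mol at B3LYP-D3(BJ)/def2-SVP, 37.2 kcal/mol at M06-2X/6-31G(d), 35.4 kcal/mol at M06-2X/def2-TZVP, 44.2 kcal/mol at PBE0-D3(BJ)/def2-SVP and 35.5 kcal/mol at ωB97M-V/def2-TZVP. The blind forecast of 38.0 kcal/mol for the barrier in electronic energy above the minimum at the reactant end of the path at ωB97M-V/def2-TZVP//B3LYP-D3(BJ)/def2-SVP in the gas phase was 2.5 kcal/mol too high.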